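For the step `CCCC[C:2](C)=[O+:6][BH3-:5]>>CCCC[C@@H:2](C)[O:6][BH2:5]`, which bonds change, and what does the calculation give for this step and for a further step of its class? H5-C2 has to form and B5-H5 has to break. As drawn, from left to right, this step is a hydride shift from boron to carbon in the Lewis adduct of a borane and a carbonyl compound. The reactant is a ketone bound through its oxygen to borane. C2 carries a methyl group and an unbranched butyl chain and is double-bonded to O6, which bears a formal positive charge. O6 is also bonded to B5, which bears a formal negative charge and three hydrogens, H5 among them. The product is an alkoxyborane. C2-O6 drops to a single bond. C2 now holds four different groups, namely the former H5, O6, the methyl group and the butyl chain, and is drawn as a stereocentre. B5 carries two hydrogens, and O6 links it to C2. The product bears no formal charge on either atom.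

A reaction energy is the difference between the reactant and the product, each at its lowest located minimum; the geometries come from B3LYP-D3(BJ)/def2-SVP and stay the same at both levels; the energies are electronic, in the gas phase. This step's reaction energy reads -31.3 kcal/mol at B3LYP-D3(BJ)/def2-SVP and -30.6 kcal/mol at B3LYP-D3(BJ)/def2-TZVP: a shift of +0.7 kcal/mol. For this class (253 counted steps), shifts run from +0.3 kcal/mol to +1.5 kcal/mol in eight cases of ten, with a median of +1.1 kcal/mol; among those counted, this step lies inside that span. For a further step in this class, the reaction energy at B3LYP-D3(BJ)/def2-TZVP is estimated as the one at B3LYP-D3(BJ)/def2-SVP plus 1.1 kcal/mol; the margin is 0.8 kcal/mol, that span's farthest reach from its median; what the margin covers is the shift's spread among the counted steps, not the error of either level. Worked on this step, -31.3 kcal/mol plus 1.1 kcal/mol makes -30.2 kcal/mol; the calculation at B3LYP-D3(BJ)/def2-TZVP has -30.6 kcal/mol; the difference, 0.4 kcal/mol, is inside the margin.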